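`C/[N+:4]([CH2-:6])=[CH:7]/c1ccc(F)cc1.Cl[C:8]#[CH:1]>>C[N:4]1[CH2:6][C:8](Cl)=[CH:1][C@H:7]1c1ccc(F)cc1`

`C/[N+:4]([CH2-:6])=[CH:7]/c1ccc(F)cc1.OC[C:8]#[CH:1]>>C[N:4]1[CH2:6][C:8](CO)=[CH:1][C@H:7]1c1ccc(F)cc1`

Taken from left to right as drawn, each of the two reactions is a 1,3-dipolar cycloaddition of an azomethine ylide to an alkyne.

The single change between the two structures lies in the alkyne: the chloro member carries a chlorine atom on C8, and the hydroxymethyl member carries a hydroxymethyl group there. The left-hand side of each reaction holds two molecules. One is the ylide, in which N4 bears a positive formal charge and a methyl group, C6 is a methylene carbon with a negative formal charge, and C7 is joined to N4 by a double bond and carries a fluorophenyl ring. The other is the terminal alkyne, in which C1 bears hydrogen and is triply bonded to C8. The right-hand side of each reaction holds one neutral molecule with a ring of five atoms: N4, C6, C8, C1 and C7. Two bonds form, C7-C1 and C6-C8, and they close this ring. C7-N4 drops to a single bond, and C1-C8 drops to a double bond. No pair of bonded atoms is parted, while the formal charges on N4 and C6 are gone. C7 is a stereocentre on the right-hand side.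

The changed group sits on C8, an atom whose bonds change. In the chloro member the chlorine is bonded directly to C8; in the hydroxymethyl member the group's methylene carbon is bonded to C8, and its oxygen stands one atom away. On the right-hand side the group remains on C8, now a ring atom with a double bond to C1 and a new bond to C6.

For both members the reaction energy is taken between the separate, relaxed molecules of the two sides, right-hand side less left-hand side; the structures of reactants and products were optimised once, at B3LYP-D3(BJ)/def2-SVP, and both levels use them; lower means further towards the negative; at 1.0 kcal/mol or less apart, two reaction energies are too close to call; only the level changes; the reaction energies stay electronic and in the gas phase.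

At B3LYP-D3(BJ)/def2-SVP the chloro member shows a reaction energy of -88.9 kcal/mol, the hydroxymethyl member one of -83.6 kcal/mol; the chloro member's reaction energy is the lower of the two, by 5.3 kcal/mol.

The chloro member has a reaction energy of -82.0 kcal/mol at B3LYP-D3(BJ)/def2-TZVP, the hydroxymethyl member one of -75.4 kcal/mol: the chloro member is lower in reaction energy by 6.6 kcal/mol.

The hydroxymethyl member's reaction energy less the chloro member's equals the energy of an exchange on paper, in which the hydroxymethyl member's reaction runs forwards and the chloro member's backwards.

The shifts from B3LYP-D3(BJ)/def2-SVP to B3LYP-D3(BJ)/def2-TZVP are +6.9 kcal/mol (the chloro member) and +8.2 kcal/mol (the hydroxymethyl member); that takes the difference from +5.3 kcal/mol to +6.6 kcal/mol: a change of 1.3 kcal/mol.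

For 876 counted pairs from 582 reactions of the class, 0.4 kcal/mol is the median size of a difference's change, 7.4 kcal/mol that of a reaction energy's shift; in eight pairs out of ten the change is 0.9 kcal/mol or less; 763 pairs can be ranked at B3LYP-D3(BJ)/def2-SVP, and at B3LYP-D3(BJ)/def2-TZVP the ranking is unchanged in 738, reversed in none and lost, as too close, in 25; this pair is one of the pairs counted for the class.

For one more pair from the class, the difference at B3LYP-D3(BJ)/def2-SVP serves as the estimate at B3LYP-D3(BJ)/def2-TZVP, to within 0.9 kcal/mol eight times out of ten; the lower member stays the lower in 738 of 763 pairs that can be ranked; for a single reaction energy the median shift is 7.4 kcal/mol: at least twice a difference's 0.4 kcal/mol; what is measured is the change of level, not the error of either level.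

Carried over unchanged, this pair's difference would be off by 1.3 kcal/mol, outside the 0.9 kcal/mol allowed; and the chloro member keeps the lower reaction energy from B3LYP-D3(BJ)/def2-SVP to B3LYP-D3(BJ)/def2-TZVP.

How often such an estimate holds was counted on some computed cases of the class; for further cases it may hold less often.

B3LYP-D3(BJ)/def2-TZVP puts the reaction energies too high: on the same geometries ωB97M-V/def2-TZVP gives -93.7 kcal/mol for the chloro member and -87.4 kcal/mol for the hydroxymethyl member.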